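`[CH:6]#[N+:2][S-:5].COC(=O)[CH:7]=[CH2:4]`

The bonds to make are C6-C7 and S5-C4 in `[CH:6]#[N+:2][S-:5].COC(=O)[CH:7]=[CH2:4]>>COC(=O)[C@H:7]1[CH:6]=[N:2][S:5][CH2:4]1`, and none breaks as drawn. As drawn, from left to right, this step is a 1,3-dipolar cycloaddition of a nitrile sulfide to an alkene.

Take the left partner, `[CH:6]#[N+:2][S-:5]`, to begin with. It is a chain of three heavy atoms: C6 carries one hydrogen and is triple-bonded to N2, N2 has the formal positive charge, and S5 is the terminal atom with the formal negative charge. The other partner, `COC(=O)[CH:7]=[CH2:4]`, is methyl acrylate. C7 carries one hydrogen and the methyl ester group, attached through the carbonyl carbon, and it is double-bonded to C4. C4 is the methylene end, with two hydrogens. The ester group takes no part in the bond changes as drawn: its carbonyl and its methoxy stay as they are.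

The pairing is set by the labels. C6, the carbon end of the chain, bonds to C7, the carbon bearing the ester group. S5, the sulfur end, bonds to C4, the methylene end. C6-N2 drops from a triple to a double bond, and C7-C4 drops to a single bond.

New in `COC(=O)[C@H:7]1[CH:6]=[N:2][S:5][CH2:4]1` is a five-membered ring of C7, C6, N2, S5 and C4, with a carbon-nitrogen double bond in it and neither formal charge left. C6 bears its hydrogen and the new bond to C7. C7 is a stereocentre, drawn with one configuration, bearing its hydrogen and the ester group. C4 is a ring methylene bonded to S5, and S5 is a neutral ring sulfur between C4 and N2.

Both barriers are electronic energies in the gas phase, counted from the complex of the two partners, on geometries from B3LYP-D3(BJ)/def2-SVP. Counted from the separated molecules this step's barrier at B3LYP/def2-SVP is 7.7 kcal/mol: the two first bind to a complex 0.9 kcal/mol below them, and it is from that complex that the climb to the saddle point starts; so the barriers here count from it. The depth of the complex is no sharp number here: in a double-zeta basis close partners borrow each other's basis functions, and that lowers both the complex and the transition state by a few kcal/mol against the separated molecules. From B3LYP/def2-SVP to B3LYP-D3(BJ)/def2-SVP this step's barrier goes from 8.6 kcal/mol to 6.7 kcal/mol: by -1.9 kcal/mol. Its class, 667 steps computed alike, has a median of -2.7 kcal/mol for that change, with eight of ten from -3.8 kcal/mol to -1.2 kcal/mol: this step lies inside that span. What to allow for on a next step of this class computed alike: 1.5 kcal/mol around the barrier at B3LYP/def2-SVP with the class's median added, as in eight of ten or more of these steps. On this step itself 8.6 kcal/mol with the median added gives 5.9 kcal/mol, 0.8 kcal/mol from the 6.7 kcal/mol at B3LYP-D3(BJ)/def2-SVP: within that allowance; without the median added the miss is 1.9 kcal/mol; this step is one of the 667 steps counted.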